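The problem as set: take `C[CH2:8][C:9](=O)[NH:7]C(O)O>>O=[C:9]=[N:7]C(O)O.C[CH3:8]`. How high is the barrier above the reactant, and where between the two sides does the transition state stand? The RGD1 data set reports no path followed from this saddle point at a DFT level; it assigned the saddle point to this reaction with a trained classifier. The saddle point and the energies are the set's: electronic energies at B3LYP-D3/TZVP in the gas phase, each side as the set optimised it, each molecule on its own. Ours, at B3LYP-D3(BJ)/def2-SVP on the set's geometries, are the bond orders (Wiberg, IAO basis) and the IAO charges.

I read the structures before anything else. In the reactant `C[CH2:8][C:9](=O)[NH:7]C(O)O`, H7 sits on N7, and C9 carries both N7 and the ethyl carbon C8. In the products, `O=[C:9]=[N:7]C(O)O` and `C[CH3:8]`, the former H7 sits on C8. So C8-H7 forms, N7-H7 breaks and C8-C9 breaks. I commit to that. The reacting atoms C8, C9, N7 and H7 close a ring of four atoms at the saddle point.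

What would one expect from the drawings alone? The forecaster reasoned that a hydrogen handed between two atoms with only one atom between them would sit at angles remote from linear. It reasoned that an alkyl carbon should do little to support charge of either sign. The forecaster argued that the bonding of nitrogen to the carbonyl group would have to be given up (a mistaken premise, since N7-C9 is kept and becomes a double bond), so the barrier should be high. It expected the carbon-carbon bond to be stretched beyond a normal single bond, and it expected the hydrogen to lie roughly between its two partners.

Now the geometry. The optimised saddle point shows 1.33 Å for C8-H7 and 1.39 Å for N7-H7 and 1.90 Å for C8-C9 at the transition state. On the forming bond: the forecast of 1.45 Å for C8-H7 is 0.12 Å longer than the calculated value and counts as a hit. For the breaking carbon-carbon bond, the forecast of 2.10 Å for C8-C9 is 0.20 Å longer than the calculated value.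

How far has each bond come? By bond order, C8-H7 has made 37% of its change in bond order, and N7-H7 has made 64% of its change in bond order. Next, C8-C9 has made 50% of its change in bond order. I note that on average the three forming and breaking bonds stand at 51% of their change in bond order. That answers the second question: this is a central transition state.

Now the height. The calculation gives a barrier of 87.6 kcal/mol above the reactant. The blind forecast of 78.0 kcal/mol for the barrier lies 9.6 kcal/mol under the calculated value. The two sides differ by a reaction energy of 19.3 kcal/mol. The way back has a 68.3 kcal/mol reverse barrier above the separate products.

Answer: a barrier of 87.6 kcal/mol above the reactant at B3LYP-D3/TZVP; a central transition state.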